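`C[C:1]1=[C:4](c2ccccc2F)[N:5](C)[C:3](=[O:9])[C:2]1=O`

A methyl group stands on C1, an ortho-fluorophenyl group on C4 and a methyl group on N5, while C2 and C3 each bear a carbonyl oxygen, the one on C3 being O9. The reaction as drawn is `C[C:1]1=[C:4](c2ccccc2F)[N:5](C)[C:3](=[O:9])[C:2]1=O>>C[C:1](/[C:4](c1ccccc1F)=[N:5]/C)=[C:2]=O.[C-:3]#[O+:9]`.

What are the molecules on the two sides? On the left stands one ring, `C[C:1]1=[C:4](c2ccccc2F)[N:5](C)[C:3](=[O:9])[C:2]1=O`, with five members: C1, C2, C3, N5 and C4. It has a double bond between C1 and C4, its two carbonyl carbons, C2 and C3, are bonded to each other, and N5 links C3 to C4. On the right stand two molecules: an open chain, `C/N=C(/C(C)=C=O)c1ccccc1F`, and carbon monoxide, `[C-:3]#[O+:9]`, in which C3 carries the formal negative charge and O9 the formal positive one.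

The step drawn here, read from left to right, is a loss of carbon monoxide from a pyrrole-2,3-dione to an imidoylketene.

Which bonds break? Two, both at C3: N5-C3 breaks and C3-C2 breaks. With these two bonds gone, C3 is bonded to O9 alone, so carbon monoxide leaves and the ring is open. No bond forms between atoms that were apart.

What becomes of the bonds that remain? N5-C4 rises to a double bond, so N5, still bearing its methyl group, ends as the nitrogen of an imine, and C4, still bearing the ortho-fluorophenyl group, as its carbon. C1-C4 drops to a single bond and now links the imine carbon to the ketene. C2-C1 rises to a double bond: C2, which keeps its own oxygen, ends as the central carbon of the ketene, and C1, with its methyl group, as the ketene's terminal carbon. C3-O9, a double bond on the left, is drawn as a triple bond on the right.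

Which groups flank the two bonds that break? At N5-C3, the nitrogen end bears the methyl group and is joined to C4, and the ortho-fluorophenyl group stands one bond away from N5. At C3-C2, the C2 end bears its carbonyl oxygen and is joined to C1, which bears the other methyl group. C3 itself bears O9 and no other group.

A bond's progress is the share made of its change in Wiberg bond order from end to end of the path; the energies, electronic, in the gas phase, at B3LYP-D3(BJ)/def2-SVP, count from the minimum at the reactant end of the path. The barrier comes to 50.3 kcal/mol, the reaction energy to +41.4 kcal/mol. The saddle point in numbers: N5-C3 2.11 Å (bond order 0.30) and C3-C2 2.29 Å (bond order 0.23). 74%: so far, on the mean, the two breaking bonds have come at the saddle point; over 49 steps of the class, computed alike, the median is 75%, and the middle eight tenths run from 71% to 78%: this step lies inside that span. These steps split at their median reaction energy, +39.7 kcal/mol: the less uphill half has its saddle points at a median of 73%, the other half at 75%: in this class the bonds have come less far at the saddle points of the less uphill steps; this step is of the more uphill half. Three classes, computed alike and ordered by their median reaction energies, each with that median and, behind it, the median of how far the bonds have come at its saddle points: a loss of carbon dioxide from a dioxazolone to an isocyanate (the Lossen type), 65 steps: -46.0 kcal/mol, 45%; a 1,3-dipolar cycloaddition of a sulfine (a thiocarbonyl oxide) to an alkene, 299 steps: -30.6 kcal/mol, 37%; this step's class, 49 steps: +39.7 kcal/mol, 75%. On a next step of this step's class allow for 4 points to either side of the class's median: eight of ten or more of its steps lie within that; less far the less uphill that next step is. B3LYP-D3(BJ)/def2-SVP puts this step's reaction energy too high: on the same geometries ωB97M-V/def2-TZVP gives +32.3 kcal/mol. At ωB97M-V/def2-TZVP the median reaction energy for this step's class would be about +31 kcal/mol in place of +39.7 kcal/mol. At ωB97M-V/def2-TZVP the median reaction energy for the 1,3-dipolar cycloaddition of a sulfine to an alkene would be about -27 kcal/mol in place of -30.6 kcal/mol.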